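I look at the drawing: `C[Si](C)(C)c1ccc[c:3]([C:4](=O)[N:1]=[N+:7]=[N-:8])c1>>C[Si](C)(C)c1ccc[c:3]([N:1]=[C:4]=O)c1.[N:7]#[N:8]`. C4 holds the carbonyl oxygen and sits on ring carbon C3. C4 also holds N1, and N1 carries N7, which carries N8. The ring has six carbons. A trimethylsilyl group sits on it, meta to C3.

Now the changes. C3-N1 forms. C3-C4 breaks. N1-N7 breaks. C4-N1 rises to a double bond. N7 and N8 leave as dinitrogen. I commit to that.

As drawn, from left to right, this step is a Curtius rearrangement.

What would one expect from these structures alone? The forecaster pictured one concerted motion. It expected the ring to move from C4 to N1 as N7 and N8 depart. It reasoned that the aryl ring should be a good migrating group. It judged that the meta silyl group should leave the barrier close to that of an unsubstituted aroyl azide. It argued that a carbon-carbon bond would have to be partly broken and the azide bent and stretched to reach the saddle point. For the whole step it expected a strong release of energy. It reasoned that a weak azide unit would become dinitrogen with its strong triple bond. It thought the new carbon-nitrogen bond and the dinitrogen should more than repay the lost carbon-carbon bond.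

Now I need numbers. The level is ωB97M-V/def2-TZVP//B3LYP-D3(BJ)/def2-SVP in the gas phase and the energies are given in electronic energy, unless something else is named; a barrier is counted from the reactant at its lowest located minimum. How high is the climb? The calculation gives a barrier of 31.8 kcal/mol in electronic energy above the reactant at its lowest located minimum at ωB97M-V/def2-TZVP//B3LYP-D3(BJ)/def2-SVP in the gas phase. The blind forecast of 28.0 kcal/mol for the barrier in electronic energy above the reactant at its lowest located minimum at ωB97M-V/def2-TZVP//B3LYP-D3(BJ)/def2-SVP in the gas phase came out 3.8 kcal/mol too low.

I move on from the bare electronic energy, one kind at a time. Adding zero-point energy, I get a barrier of 28.5 kcal/mol in electronic energy with zero-point energy above the reactant at its lowest located minimum at ωB97M-V/def2-TZVP//B3LYP-D3(BJ)/def2-SVP in the gas phase. Next I write down a barrier of 29.1 kcal/mol in enthalpy above the reactant at its lowest located minimum at ωB97M-V/def2-TZVP//B3LYP-D3(BJ)/def2-SVP in the gas phase. Then comes a barrier of 27.0 kcal/mol in free energy (harmonic, 1 M) above the reactant at its lowest located minimum at ωB97M-V/def2-TZVP//B3LYP-D3(BJ)/def2-SVP in the gas phase.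

The treatment of low modes after Grimme places each vibration's entropy between that of a harmonic oscillator and that of a free rotor, the softer the vibration, the closer to the rotor, while zero-point energy and enthalpy stay harmonic. With it I have a barrier of 27.6 kcal/mol in free energy (low modes after Grimme, 1 M) above the reactant at its lowest located minimum at ωB97M-V/def2-TZVP//B3LYP-D3(BJ)/def2-SVP in the gas phase.

Next I keep the geometries and change the level. With the saddle point and the minima on both sides kept as optimised at B3LYP-D3(BJ)/def2-SVP, the barrier in electronic energy above the reactant at its lowest located minimum in the gas phase comes to 40.9 kcal/mol at B3LYP-D3(BJ)/def2-SVP, 34.1 kcal/mol at B3LYP-D3(BJ)/def2-TZVP, 37.6 kcal/mol at M06-2X/6-31G(d), 36.6 kcal/mol at ωB97X-D/def2-TZVP and 31.8 kcal/mol at ωB97M-V/def2-TZVP.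

Solvent comes last. One continuum treatment says that going from the gas phase to a conductor-like polarizable continuum model of acetonitrile at B3LYP-D3(BJ)/def2-SVP, in electronic energy, lowers the barrier, counted from the reactant at its lowest located minimum, by 2.5 kcal/mol. I switch the medium, and the calculation says that going from the gas phase to a conductor-like polarizable continuum model of toluene at B3LYP-D3(BJ)/def2-SVP, in electronic energy, lowers the barrier, counted from the reactant at its lowest located minimum, by 1.3 kcal/mol.

Where does the step lead? I record a -53.7 kcal/mol reaction energy in electronic energy between the minima at the two ends of the path at ωB97M-V/def2-TZVP//B3LYP-D3(BJ)/def2-SVP in the gas phase. The blind forecast of -33.0 kcal/mol for the reaction energy in electronic energy between the separate, relaxed molecules of the two sides at ωB97M-V/def2-TZVP//B3LYP-D3(BJ)/def2-SVP in the gas phase came out 20.0 kcal/mol too high.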